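`CC(C)=[C:9]([NH2+:8]c1ccc(Cl)cc1)[O-:3].[OH2:2]`

Notes to self, for later. Start at C9: it carries O3 with a formal minus charge, N8 with a formal plus charge, and a double bond to a carbon bearing two methyl groups. N8 holds two hydrogens, one of them H8, plus a benzene ring with a chlorine on the ring carbon opposite the one bonded to N8. The partner is a single water molecule, O2 with H2 and a second hydrogen on it. The reaction as drawn: `CC(C)=[C:9]([NH2+:8]c1ccc(Cl)cc1)[O-:3].[OH2:2]>>CC(C)=[C:9]([NH:8]c1ccc(Cl)cc1)[OH:3].[OH2:2]`.

The step drawn here, read from left to right, is a proton transfer step of an addition of a nitrogen nucleophile to a heterocumulene (the proton moves in the zwitterion over one relay molecule).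

Reading the two sides against each other, H2 goes from O2 to O3 and H8 goes from N8 to O2. H8-O2 forms, O3-H2 forms, H8-N8 breaks and O2-H2 breaks. On the right, O3 carries the former H2, N8 keeps one hydrogen and the ring, and neither N8 nor O3 has a formal charge. O2 ends up with the former H8 and its second hydrogen, so the right side again has a water molecule. The ring, the chlorine and the two methyl groups are drawn the same on both sides.

Conventions for all that comes: energies are given in electronic energy at B3LYP-D3(BJ)/ma-def2-SVP (with p functions on hydrogen) in a conductor-like polarizable continuum model of water, unless something else is named, and a barrier is counted from the complex of the two partners; the geometries were optimised in that medium too. Charges are IAO charges and bond orders are Wiberg bond orders in the IAO basis.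

Where does the transition state lie? The transition state lies at 36% of the stretch of the path in which the bonds change. Look at H2 and H8 at that point, the two hydrogens on the move: 36% into the stretch of the path in which the bonds change, the electronic energy at B3LYP-D3(BJ)/ma-def2-SVP (with p functions on hydrogen) in a conductor-like polarizable continuum model of water stands at 5.4 kcal/mol above the complex of the two partners; H8-O2 is 1.40 Å long (bond order 0.30), O3-H2 is 1.18 Å long (0.46), H8-N8 is 1.16 Å long (0.58), O2-H2 is 1.24 Å long (0.42).

How high is that saddle point? The climb comes out as a 5.4 kcal/mol barrier in electronic energy above the complex of the two partners at B3LYP-D3(BJ)/ma-def2-SVP (with p functions on hydrogen) in a conductor-like polarizable continuum model of water. Beside it stands a 6.2 kcal/mol barrier in electronic energy above the complex of the two partners at ωB97M-V/def2-TZVP//B3LYP-D3(BJ)/ma-def2-SVP (with p functions on hydrogen) in a conductor-like polarizable continuum model of water.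

How far have the bond changes come at that point? Judged by how far the bond changes have come, the transition state is early. Do O3-H2 and O2-H2 change together or one after the other? Along the path O3-H2 and O2-H2 change together. And how do H8-O2 and H8-N8 stand against each other at that point? H8-O2 and H8-N8 are about equally far along at the transition state. Which is further along there, O3-H2 or H8-N8? O3-H2 is further along than H8-N8 at the transition state.

Next look at H8-N8 and O2-H2, the two bonds that break: 75% into the stretch of the path in which the bonds change, the electronic energy at B3LYP-D3(BJ)/ma-def2-SVP (with p functions on hydrogen) in a conductor-like polarizable continuum model of water stands at 9.9 kcal/mol below the complex of the two partners; H8-O2 is 0.99 Å long (bond order 0.74), O3-H2 is 0.99 Å long (0.71), H8-N8 is 1.75 Å long (0.13), O2-H2 is 1.61 Å long (0.16). The point at 75% of that stretch is not the path's end: its energy stands 3.5 kcal/mol above the minimum at the product end of the path. The calculation gives a -13.4 kcal/mol reaction energy in electronic energy between the minima at the two ends of the path at B3LYP-D3(BJ)/ma-def2-SVP (with p functions on hydrogen) in a conductor-like polarizable continuum model of water.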